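Start with what stands on the page: `C[C:8]#[C:1][C@H:6](c1cc(F)cc(F)c1)[O:7][CH:3]=[CH2:9]>>C[C:8]([CH2:9][CH:3]=[O:7])=[C:1]=[CH:6]c1cc(F)cc(F)c1`. Which groups sit on the reacting atoms? C6 carries one hydrogen, a phenyl ring with two fluorines, the oxygen O7 and the alkyne carbon C1. O7 links C6 to a vinyl group, C3 and C9, and C9 is a bare methylene end. C8, at the far end of the alkyne, bears a methyl group.

What has to change? C9-C8 forms and O7-C6 breaks. C3-O7 rises to a double bond, C9-C3 drops to a single bond, C1-C8 drops to a double bond, and C6-C1 rises to a double bond. C1 then stands at the centre of an allene. At the transition state, the reacting atoms form a ring of six atoms.

As drawn, from left to right, this step is a propargyl Claisen-type [3,3]-sigmatropic rearrangement to an allene.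

In the computed transition state, the group on the carbon losing its bond to oxygen is pseudo-axial: seen along the breaking bond, it lies nearer than that carbon's hydrogen to the carbon beyond the oxygen; the pseudo-equatorial arrangement was not computed, so this barrier is that of the pseudo-axial arrangement alone and is not shown to be the reaction's lowest.

What barrier would the structures suggest to someone with no calculation at hand? The forecaster reasoned that the ring on C6 would stabilize the positive character developing there better than a bare alkyl carbon, and that this should pull the barrier down. The methyl on C8 should gently stabilize the forming allene. The forecaster reasoned that bending the linear alkyne toward an allene would cost something.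

And the overall energy change? The forecaster expected a clearly downhill step. A carbonyl double bond and a carbon-carbon single bond should outweigh the carbon-oxygen single bond and the enol ether double bond that they replace. Turning the alkyne into an allene would cost a little, and the aryl ring would gain conjugation with the allene at C6.

A barrier means nothing until its terms are fixed. The level is ωB97M-V/def2-TZVP//B3LYP-D3(BJ)/def2-SVP in the gas phase and the energies are given in electronic energy, unless something else is named; a barrier is counted from the reactant at its lowest located minimum.

So how high is the saddle point? The calculation finds a barrier in electronic energy above the reactant at its lowest located minimum at ωB97M-V/def2-TZVP//B3LYP-D3(BJ)/def2-SVP in the gas phase that comes to 30.9 kcal/mol. The blind forecast of 27.0 kcal/mol for the barrier in electronic energy above the reactant at its lowest located minimum at ωB97M-V/def2-TZVP//B3LYP-D3(BJ)/def2-SVP in the gas phase was 3.9 kcal/mol too low.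

Is bare electronic energy the right quantity to quote? Zero-point energy is the vibrational energy that a molecule keeps even at absolute zero. Adding that term brings a barrier in electronic energy with zero-point energy above the reactant at its lowest located minimum at ωB97M-V/def2-TZVP//B3LYP-D3(BJ)/def2-SVP in the gas phase that comes to 29.4 kcal/mol.

What of thermal energy? The next kind of energy on the way gives a barrier in enthalpy above the reactant at its lowest located minimum at ωB97M-V/def2-TZVP//B3LYP-D3(BJ)/def2-SVP in the gas phase that comes to 28.9 kcal/mol. Free energy is the quantity a sceptic asks for, and here it comes as a barrier in free energy (harmonic, 1 atm) above the reactant at its lowest located minimum at ωB97M-V/def2-TZVP//B3LYP-D3(BJ)/def2-SVP in the gas phase that comes to 32.4 kcal/mol.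

Does the standard state move that figure? Taken at the other standard state, the saddle point stands at a barrier in free energy (harmonic, 1 M) above the reactant at its lowest located minimum at ωB97M-V/def2-TZVP//B3LYP-D3(BJ)/def2-SVP in the gas phase that comes to 32.4 kcal/mol.

The low modes deserve the same question. Their other treatment leads to a barrier in free energy (low modes after Grimme, 1 atm) above the reactant at its lowest located minimum at ωB97M-V/def2-TZVP//B3LYP-D3(BJ)/def2-SVP in the gas phase that comes to 30.9 kcal/mol. With the other standard state as well, the entry is a barrier in free energy (low modes after Grimme, 1 M) above the reactant at its lowest located minimum at ωB97M-V/def2-TZVP//B3LYP-D3(BJ)/def2-SVP in the gas phase that comes to 30.9 kcal/mol.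

Where else can the count start? The path has a minimum of its own at the reactant end, and from there the calculation has a barrier in electronic energy above the minimum at the reactant end of the path at ωB97M-V/def2-TZVP//B3LYP-D3(BJ)/def2-SVP in the gas phase that comes to 30.5 kcal/mol.

Where does the step lead?

The path ends with a -22.5 kcal/mol reaction energy in electronic energy between the minima at the two ends of the path at ωB97M-V/def2-TZVP//B3LYP-D3(BJ)/def2-SVP in the gas phase.

The geometry level has a -24.9 kcal/mol reaction energy in electronic energy between the minima at the two ends of the path at B3LYP-D3(BJ)/def2-SVP in the gas phase.

The relaxed molecules show a -22.4 kcal/mol reaction energy in electronic energy between the separate, relaxed molecules of the two sides at ωB97M-V/def2-TZVP//B3LYP-D3(BJ)/def2-SVP in the gas phase.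

The blind forecast of -16.0 kcal/mol for the reaction energy in electronic energy between the separate, relaxed molecules of the two sides at ωB97M-V/def2-TZVP//B3LYP-D3(BJ)/def2-SVP in the gas phase was 6.4 kcal/mol too high.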